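`O=[C:2]1[CH2:3][CH2:6][C@@H:4]1c1ccncc1`

Notes to self, starting from the drawing. C2 is the carbonyl carbon of a four-membered ring, and C3 sits next to it as a methylene carbon. C6 is the second methylene carbon, joined to C3 and C4. C4 is bonded to C2 and C6 and carries one hydrogen and a pyridine ring. The step as drawn: `O=[C:2]1[CH2:3][CH2:6][C@@H:4]1c1ccncc1>>O=[C:2]=[CH2:3].c1cc([CH:4]=[CH2:6])ccn1`. As drawn, from left to right, this step is a [2+2] cycloreversion of a cyclobutanone to a ketene and an alkene. Reading both sides, C3-C6 and C4-C2 break. C3-C2 rises to a double bond in the ketene, and C6-C4 rises to a double bond in the vinyl group on the pyridine ring.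

What should the energy balance be from the structures alone? The forecaster reasoned that two strong ring sigma bonds would be traded for two pi bonds. The cumulated pi bond of the ketene should be the weak one. Opening the four-membered ring should repay a good part of that cost, and the new alkene should gain conjugation with the pyridine ring. The net balance should still stay clearly uphill. The forecaster argued that the aryl group on C4 should ease a saddle point with C4-C2 largely broken and C3-C6 still partly intact. The electron-poor pyridine ring should limit that help. The barrier was expected to lie above the reaction energy.

Time for the energies. Energies are given in electronic energy at ωB97M-V/def2-TZVP//B3LYP-D3(BJ)/def2-SVP in the gas phase, unless something else is named, and a barrier is counted from the reactant at its lowest located minimum. The calculation finds a barrier in electronic energy above the reactant at its lowest located minimum at ωB97M-V/def2-TZVP//B3LYP-D3(BJ)/def2-SVP in the gas phase that comes to 57.2 kcal/mol. As for the climb, the blind forecast of 48.0 kcal/mol for the barrier in electronic energy above the reactant at its lowest located minimum at ωB97M-V/def2-TZVP//B3LYP-D3(BJ)/def2-SVP in the gas phase came out 9.2 kcal/mol too low.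

Next, the same geometries at other levels. The barrier in electronic energy above the reactant at its lowest located minimum in the gas phase, always with the saddle point and the minima on both sides as optimised at B3LYP-D3(BJ)/def2-SVP, comes to 53.0 kcal/mol at B3LYP-D3(BJ)/def2-SVP, 52.7 kcal/mol at B3LYP-D3(BJ)/6-31G(d), 58.8 kcal/mol at ωB97X-D/6-311+G(d,p), 62.4 kcal/mol at ωB97X-D/def2-SVP and 57.2 kcal/mol at ωB97M-V/def2-TZVP. Now the shifts, one at a time, starting from the level of the geometry. For the first swap, in electronic energy in the gas phase, the change from B3LYP-D3(BJ)/def2-SVP to B3LYP-D3(BJ)/6-31G(d)//B3LYP-D3(BJ)/def2-SVP moves the barrier, counted from the reactant at its lowest located minimum, by 0.3 kcal/mol, which counts as about the same. For the second, in electronic energy in the gas phase, the change from B3LYP-D3(BJ)/def2-SVP to ωB97X-D/6-311+G(d,p)//B3LYP-D3(BJ)/def2-SVP raises the barrier, counted from the reactant at its lowest located minimum, by 5.8 kcal/mol. For the third, in electronic energy in the gas phase, the change from B3LYP-D3(BJ)/def2-SVP to ωB97X-D/def2-SVP//B3LYP-D3(BJ)/def2-SVP raises the barrier, counted from the reactant at its lowest located minimum, by 9.4 kcal/mol.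

Solvent models come last. In one case, going from the gas phase to the SMD (solvation model based on density) continuum model of toluene at B3LYP-D3(BJ)/def2-SVP, in electronic energy, moves the barrier, counted from the reactant at its lowest located minimum, by 0.6 kcal/mol, which counts as about the same. In another, going from the gas phase to a conductor-like polarizable continuum model of toluene at B3LYP-D3(BJ)/def2-SVP, in electronic energy, lowers the barrier, counted from the reactant at its lowest located minimum, by 1.2 kcal/mol. And then, going from the gas phase to a conductor-like polarizable continuum model of acetonitrile at B3LYP-D3(BJ)/def2-SVP, in electronic energy, lowers the barrier, counted from the reactant at its lowest located minimum, by 2.3 kcal/mol.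

Now where the step leads. The path ends with a reaction energy of 21.2 kcal/mol in electronic energy between the minima at the two ends of the path at ωB97M-V/def2-TZVP//B3LYP-D3(BJ)/def2-SVP in the gas phase. The geometry's level has a reaction energy of 19.7 kcal/mol in electronic energy between the minima at the two ends of the path at B3LYP-D3(BJ)/def2-SVP in the gas phase. The free fragments give a reaction energy of 25.2 kcal/mol in electronic energy between the separate, relaxed molecules of the two sides at ωB97M-V/def2-TZVP//B3LYP-D3(BJ)/def2-SVP in the gas phase. The blind forecast of 31.0 kcal/mol for the reaction energy in electronic energy between the separate, relaxed molecules of the two sides at ωB97M-V/def2-TZVP//B3LYP-D3(BJ)/def2-SVP in the gas phase came out 5.8 kcal/mol too high.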